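Bonds to track in `CC(C)(C)[C@@H:6]1[C:3](C)=[CH:5][O:2]1>>CC(C)(C)/[CH:6]=[C:3](\C)[CH:5]=[O:2]`: O2-C6, O2-C5, C3-C6 and C5-C3. As drawn, from left to right, this step is a four-electron ring opening of a 2H-oxete.

Notes to self, starting with the left side. The reactant is a four-membered ring of one oxygen and three carbons. Going round it: O2, C5, C3, C6, and back to O2. O2 is the ring oxygen, singly bonded to both C5 and C6. C5 and C3 share the double bond of the ring, which puts O2 directly on an alkene carbon, so this part of the ring is a cyclic enol ether. C6 is the saturated ring carbon, joined to O2 and C3.

Now the right side. The product `C/[C:3]([CH:5]=[O:2])=[CH:6]\C(C)(C)C` is an open chain, an unsaturated aldehyde, with the atoms in the same sequence: O2, C5, C3, C6. C5 is the aldehyde carbon and O2 its carbonyl oxygen. C3 and C6 are the alkene carbons, and the alkene is conjugated with the carbonyl group.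

Bond by bond, then. O2-C6 breaks, and this opens the ring. O2-C5 rises to a double bond. C3-C6 rises to a double bond. C5-C3 drops to a single bond. That makes one bond broken, and the other three are changes of order between atoms that were already bonded. Two atoms that start out apart never get joined here, and the count of new connections is zero.

Next, what sits on the reacting atoms. C6 carries a tert-butyl group and one hydrogen, on both sides of the arrow. It is a stereocentre in the reactant and an alkene carbon in the product, so the tert-butyl group ends up directly on the new alkene. C3 carries a methyl group on both sides, and that methyl group is the one branch on the chain between the aldehyde carbon and C6. C5 carries one hydrogen on both sides. O2 carries nothing else. Every group stays on the carbon that held it in the reactant.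

Energies are electronic, at B3LYP-D3(BJ)/def2-SVP in the gas phase, counted from the minimum at the reactant end of the path; how far a bond has come means the share made of its change in Wiberg bond order between the path's two ends. The step has a barrier of 25.5 kcal/mol and a reaction energy of -21.6 kcal/mol. At the saddle point O2-C6 measures 2.02 Å (bond order 0.49). There the breaking bond has come 50% of its way; in its class, 209 steps computed alike, the median is 48% and eight of ten lie between 45% and 57%: this step lies inside that span. Halved at the median of their reaction energies, -27.6 kcal/mol, these steps show a median of 48% at the saddle points of the more downhill half and of 50% in the other half: 2 points apart, the more downhill half the less far along, but step by step the tie is weak (a correlation of +0.23 between reaction energy and progress; under +0.50): in this class the two halves do not part clearly; this step is of the less downhill half. Beside two other classes computed alike, from the most downhill on, each with its median reaction energy and the median of how far the bonds have come at its saddle points: a 1,3-dipolar cycloaddition of a nitrile oxide to an alkene, 1,461 steps: -34.6 kcal/mol, 26%; this step's class, 209 steps: -27.6 kcal/mol, 48%; an electrocyclic ring opening of a cyclobutenone to a vinylketene, 632 steps: -1.5 kcal/mol, 59%. In this step's class the bonds have come within 9 points of the class's median in eight of ten or more of the steps: so much to allow for on a next step of the class. At the more reliable ωB97M-V/def2-TZVP the median reaction energy for the 1,3-dipolar cycloaddition of a nitrile oxide to an alkene would be about -45 kcal/mol in place of -34.6 kcal/mol.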